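`O=Cc1ccccc1[C:8]1=[CH:6][C:7](=[O:3])[C:9](=[O:5])[O:2]1>>O=Cc1ccccc1[C:8]([CH:6]=[C:7]=[O:3])=[O:2].[C-:9]#[O+:5]`

`c1ccc([C:8]2=[CH:6][C:7](=[O:3])[C:9](=[O:5])[O:2]2)c(C2OCCO2)c1>>c1ccc([C:8]([CH:6]=[C:7]=[O:3])=[O:2])c(C2OCCO2)c1.[C-:9]#[O+:5]`

As drawn, from left to right, either reaction is a loss of carbon monoxide from a furan-2,3-dione to an alpha-oxoketene.

The formyl member and the 1,3-dioxolan-2-yl member differ in one group on the benzene ring: in the formyl member it is a formyl group, a carbon doubly bonded to oxygen and bearing a hydrogen; in the 1,3-dioxolan-2-yl member it is a saturated five-membered ring with two oxygen atoms, attached through the carbon between them. Each reactant has two substituents on neighbouring benzene carbons: this group and a five-membered ring with one oxygen atom and two adjacent carbonyl groups. In that ring, O2 links C8 to C9, C9 carries O5 as its carbonyl oxygen, C7 carries O3 in the same way, and C6 bears a hydrogen and is double-bonded to C8, the atom that bears the benzene ring. The bond changes are the same in the two reactions. Two bonds break, O2-C9 and C9-C7, which opens the ring. C9-O5 rises to a triple bond. O2-C8 rises to a double bond, C6-C8 drops to a single bond, and C7-C6 rises to a double bond. The changed group stands on no reacting atom and on no neighbour of one: the benzene carbon bonded to C8 is that neighbour, and the group is attached to the adjacent ring carbon. The products are carbon monoxide and an alpha-oxoketene that keeps the group on its benzene ring.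

The energies at both levels rest on the geometries optimised at B3LYP-D3(BJ)/def2-SVP; a barrier means, for both members, the height above the reactant at its lowest located minimum; no lower barrier is named where the two lie within 1.0 kcal/mol; every barrier below is an electronic energy in the gas phase.

At B3LYP-D3(BJ)/def2-SVP one finds a barrier of 28.7 kcal/mol for the formyl member and of 29.9 kcal/mol for the 1,3-dioxolan-2-yl member: the two lie 1.2 kcal/mol apart, and the formyl member has the lower barrier.

The barriers at ωB97M-V/def2-TZVP are 27.5 kcal/mol for the formyl member and 29.1 kcal/mol for the 1,3-dioxolan-2-yl member; the formyl member's is the lower by 1.6 kcal/mol.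

From B3LYP-D3(BJ)/def2-SVP to ωB97M-V/def2-TZVP the formyl member's barrier moves by -1.2 kcal/mol and the 1,3-dioxolan-2-yl member's by -0.8 kcal/mol; taken as the 1,3-dioxolan-2-yl member's barrier less the formyl member's, the gap is +1.2 kcal/mol at B3LYP-D3(BJ)/def2-SVP and +1.6 kcal/mol at ωB97M-V/def2-TZVP, a move of 0.4 kcal/mol.

Over 345 counted pairs, made of 238 reactions of this class, the same change of level moves a barrier by 0.7 kcal/mol in the median and a pair's gap by 0.5 kcal/mol, sizes without sign; eight of ten gaps move by 1.9 kcal/mol or less; 196 of the pairs have a gap that is called at B3LYP-D3(BJ)/def2-SVP: at ωB97M-V/def2-TZVP the order is kept in 171 of these, turned round in 2 and too close to call in 23; the count holds this pair too.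

When a further pair of the class is taken up, the gap at ωB97M-V/def2-TZVP is usually found within 1.9 kcal/mol of the gap at B3LYP-D3(BJ)/def2-SVP; a single barrier moves further, though by less than twice as much: 0.7 kcal/mol in the median against 0.5 kcal/mol; the 1.9 kcal/mol comes from the spread of the gaps' moves and holds nothing of the error of either level.

This pair's own move of the gap, 0.4 kcal/mol, lies within the 1.9 kcal/mol of eight in ten; the pair's order holds: the formyl member has the lower barrier at B3LYP-D3(BJ)/def2-SVP and at ωB97M-V/def2-TZVP.

How often such an estimate holds was counted on some computed cases of the class; for further cases it may hold less often.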